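The 3-methoxyphenyl member: `[BH3-:5][NH3+:8].COc1cccc([C:4](C(F)(F)F)=[O:3])c1>>[BH2:5][NH2:8].COc1cccc([C@@H:4](C(F)(F)F)[OH:3])c1`. The 4-cyanophenyl member: `[BH3-:5][NH3+:8].N#Cc1ccc([C:4](C(F)(F)F)=[O:3])cc1>>[BH2:5][NH2:8].N#Cc1ccc([C@H:4](C(F)(F)F)[OH:3])cc1`. The pair shown is made of two reactions of a single class: each time, from left to right as drawn, a transfer of two hydrogens from an amine borane to a carbonyl group.

The single change between the two structures is the aryl group on C4: the 3-methoxyphenyl member carries a 3-methoxyphenyl ring there, the 4-cyanophenyl member a 4-cyanophenyl ring. On the left-hand side of each reaction stand two molecules. One is the amine borane, with B5 joined to N8, a negative formal charge on B5, a positive formal charge on N8, H5 on boron and H8 on nitrogen. The other is the ketone, whose carbonyl carbon C4 bears the aryl ring and a trifluoromethyl group and is double-bonded to O3. On the right-hand side stand two molecules as well: a boron-nitrogen compound with two hydrogens on B5, two on N8 and no formal charges, and an alcohol in which C4 is a stereocentre. The right-hand side has two bonds that the left-hand side lacks: H8-O3 forms, and H5-C4 forms. Two bonds of the left-hand side are gone: H8-N8 breaks, and B5-H5 breaks. C4-O3 drops to a single bond. The changed ring sits directly on C4 on both sides, bonded to the ketone carbon on the left and to the alcohol carbon on the right. The methoxy group stands meta to that link, the cyano group para to it. Each of these two groups is separated from C4 by ring atoms.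

Which member has the lower, that is the more negative, reaction energy is said only for differences above 1.0 kcal/mol; structures are not part of the comparison: reactants and products are those optimised at B3LYP-D3(BJ)/def2-SVP for both levels; the reaction energies compared are electronic ones, for the gas phase; a reaction energy is, for both members, the difference between the separate, relaxed molecules of the two sides, left-hand side subtracted from right-hand side. At B3LYP-D3(BJ)/def2-SVP, -23.2 kcal/mol is computed as the reaction energy of the 3-methoxyphenyl member, -25.3 kcal/mol as that of the 4-cyanophenyl member: the 4-cyanophenyl member is lower in reaction energy by 2.1 kcal/mol. At ωB97M-V/def2-TZVP the reaction energy of the 3-methoxyphenyl member is -26.6 kcal/mol and that of the 4-cyanophenyl member -28.6 kcal/mol; the two differ by 2.0 kcal/mol, with the 4-cyanophenyl member the lower. The difference, the 4-cyanophenyl member's reaction energy less the 3-methoxyphenyl member's, is itself a reaction energy: that of a formal exchange, the 4-cyanophenyl member's reaction run forwards and the 3-methoxyphenyl member's run backwards. The 3-methoxyphenyl member's reaction energy shifts by -3.4 kcal/mol between B3LYP-D3(BJ)/def2-SVP and ωB97M-V/def2-TZVP; the 4-cyanophenyl member's shifts by -3.3 kcal/mol; the difference was -2.1 kcal/mol and becomes -2.0 kcal/mol: a change of 0.1 kcal/mol. For this class the count runs over 275 pairs, which draw on 255 reactions: 0.5 kcal/mol is the median size of a difference's change, 1.7 kcal/mol that of a reaction energy's shift; in eight pairs out of ten the change is 1.3 kcal/mol or less; ranking is possible at B3LYP-D3(BJ)/def2-SVP for 200 pairs: at ωB97M-V/def2-TZVP the ranking comes out the same in 185, opposite in none, too close to call in 15; the pairs counted for the class include this pair. Looking ahead to the next pair of this class, the difference at B3LYP-D3(BJ)/def2-SVP is kept as the estimate at ωB97M-V/def2-TZVP, with 1.3 kcal/mol either way covering eight cases out of ten; in 185 of the 200 ranked pairs the lower member stays the same; for a single reaction energy the median shift is 1.7 kcal/mol: at least twice a difference's 0.5 kcal/mol; the 1.3 kcal/mol reflects how the differences scatter, not how accurate either level is. This pair's own difference changes by 0.1 kcal/mol between the two settings, within the rule's 1.3 kcal/mol; at B3LYP-D3(BJ)/def2-SVP as at ωB97M-V/def2-TZVP, the lower reaction energy belongs to the 4-cyanophenyl member.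

How often such an estimate holds was counted on some computed cases of the class; for further cases it may hold less often.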